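For `Clc1cccc([C:7]2(c3cccc(Cl)c3)[N:5]=[N:4][CH2:3][S:8]2)c1>>Clc1cccc([C-:7](c2cccc(Cl)c2)[S+:8]=[CH2:3])c1.[N:5]#[N:4]`, the bonds to be broken are C3-N4 and N5-C7, and no pair of atoms that starts unbonded has to be joined. The step drawn here, read from left to right, is a loss of dinitrogen from a 2,5-dihydro-1,3,4-thiadiazole to a reactive thiocarbonyl ylide, which goes on to a thiirane in the Barton-Kellogg olefination. The reactant `Clc1cccc([C:7]2(c3cccc(Cl)c3)[N:5]=[N:4][CH2:3][S:8]2)c1` contains a five-membered ring, whose atoms run in the sequence C7, N5, N4, C3, S8 and back to C7. The ring holds two carbon atoms, two nitrogen atoms and one sulfur atom, and its one multiple bond is the double bond between N4 and N5. C3 is a methylene carbon with two hydrogen atoms, placed between N4 and S8. C7 is a quaternary carbon: its four bonds go to N5, to S8 and to two aryl rings. Each of these rings is a phenyl group with a chlorine atom meta to the point of attachment; the two are identical as drawn, so C7 is no stereocentre. S8 is divalent, with C3 and C7 as its neighbours, and no atom of the reactant bears a formal charge. C3-N4 and N5-C7 are the two links that tie the nitrogen pair to the remaining ring atoms, so the pair departs as one molecule, `[N:5]#[N:4]`, in which N4-N5 rises to a triple bond. The other product, `[CH2:3]=[S+:8][C-:7](c1cccc(Cl)c1)c1cccc(Cl)c1`, is an open chain in which C3-S8 rises to a double bond. In this chain S8 bears a formal positive charge and C7 a formal negative charge, and the two charges cancel to a neutral molecule. The class here is one where one molecule passes through the saddle point; the barriers stand above the reactant at its lowest located minimum, and B3LYP-D3(BJ)/def2-SVP supplied energies, geometries and harmonic frequencies, for an ideal gas at 298.15 K and 1 atm. To reach a free energy of activation the electronic barrier is corrected for zero-point energy, for thermal enthalpy and, through minus the temperature times its change, for entropy. The electronic barrier of this step, 19.7 kcal/mol, becomes 17.9 kcal/mol in free energy: the correction amounts to -1.8 kcal/mol. 36 of this class's steps give a median correction of -2.4 kcal/mol; their middle four fifths span -3.5 kcal/mol to -1.8 kcal/mol; the step told here lies at the upper end of that range. Take 2.4 kcal/mol off a further step's electronic barrier to estimate its barrier in free energy; of the class's counted steps at least four in five lay within the margin, 1.1 kcal/mol. The rule's answer for this step is 17.3 kcal/mol, the calculated barrier 17.9 kcal/mol; they part by 0.6 kcal/mol: inside the margin.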